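Bonds to make, read off `O=C[C:6]([CH:1]=[CH2:2])=[CH2:5].C1CC1[CH:7]=[S:8]>>O=C[C:6]1=[CH:1][CH2:2][S:8][C@H:7](C2CC2)[CH2:5]1`: C5-C7 forms and C2-S8 forms. A ring of six atoms closes through C6, C1, C2, S8, C7 and C5. C7-S8 drops to a single bond. C5-C6 drops to a single bond, and so does C1-C2. C6-C1 rises to a double bond. The aldehyde group stays on C6 and the cyclopropyl group stays on C7.

The step drawn here, read from left to right, is a hetero-Diels-Alder reaction of a diene with a thiocarbonyl compound.

Now I ask what one saddle point is worth. How high is the barrier? In which kind of energy do I quote it? From which zero do I count it? I commit to one setting: here the level is ωB97M-V/def2-TZVP//B3LYP-D3(BJ)/def2-SVP in the gas phase, energies are told in electronic energy and a barrier is measured from the separated molecules, save where something else is named. On that footing the saddle point stands at an 8.4 kcal/mol barrier above the separated molecules, in electronic energy at ωB97M-V/def2-TZVP//B3LYP-D3(BJ)/def2-SVP in the gas phase.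

That is my starting number. Now I walk through the kinds of energy, one at a time. Zero-point energy is the vibrational energy that a molecule keeps even in its lowest state. With it in place I have a 9.8 kcal/mol barrier above the separated molecules, in electronic energy with zero-point energy at ωB97M-V/def2-TZVP//B3LYP-D3(BJ)/def2-SVP in the gas phase. Enthalpy comes next, and I write down a 9.1 kcal/mol barrier above the separated molecules, in enthalpy at ωB97M-V/def2-TZVP//B3LYP-D3(BJ)/def2-SVP in the gas phase. Free energy is the next stop, with a 23.0 kcal/mol barrier above the separated molecules, in free energy (harmonic, 1 atm) at ωB97M-V/def2-TZVP//B3LYP-D3(BJ)/def2-SVP in the gas phase. I swap the treatment of the low modes and arrive at a 23.5 kcal/mol barrier above the separated molecules, in free energy (low modes after Grimme, 1 atm) at ωB97M-V/def2-TZVP//B3LYP-D3(BJ)/def2-SVP in the gas phase. The standard state is the final switch, and there I hold a 21.1 kcal/mol barrier above the separated molecules, in free energy (harmonic, 1 M) at ωB97M-V/def2-TZVP//B3LYP-D3(BJ)/def2-SVP in the gas phase and a 21.6 kcal/mol barrier above the separated molecules, in free energy (low modes after Grimme, 1 M) at ωB97M-V/def2-TZVP//B3LYP-D3(BJ)/def2-SVP in the gas phase.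

Up to here every count began at the separated molecules. The two partners also form a complex, the minimum at the reactant end of the path. I move my zero there and return to electronic energy. From that complex I get an 11.0 kcal/mol barrier above the complex of the two partners, in electronic energy at ωB97M-V/def2-TZVP//B3LYP-D3(BJ)/def2-SVP in the gas phase. I stay at that zero and turn to free energy, where I write down a 14.6 kcal/mol barrier above the complex of the two partners, in free energy (harmonic, 1 atm) at ωB97M-V/def2-TZVP//B3LYP-D3(BJ)/def2-SVP in the gas phase.

How far apart do the two zeros lie? Counted from the complex of the two partners the barrier in electronic energy at B3LYP-D3(BJ)/def2-SVP in the gas phase is 4.1 kcal/mol higher than counted from the separated molecules. Keep basis-set superposition in mind: with a double-zeta basis, partners that sit close use each other's basis functions, so the complex and the saddle point both come out a few kcal/mol too low relative to the separated molecules.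

Where does the step lead? The step has a reaction energy that comes to -35.6 kcal/mol between the minima at the two ends of the path, in electronic energy at B3LYP-D3(BJ)/def2-SVP in the gas phase. The path shows a reaction energy that comes to -39.2 kcal/mol between the minima at the two ends of the path, in electronic energy at ωB97M-V/def2-TZVP//B3LYP-D3(BJ)/def2-SVP in the gas phase.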